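`C[C@@H:8](c1ncco1)[OH:9].C/[CH:1]=[N:6]/C`

C8 carries a methyl group, an oxazole ring, the hydroxyl oxygen O9 and the hydrogen H8, and O9 carries the hydrogen H9. C1 carries a methyl group and is joined by a double bond to N6, which bears a second methyl group. The alcohol thus holds both hydrogens that move, and the imine holds both atoms that receive them. The reaction as drawn is `C[C@@H:8](c1ncco1)[OH:9].C/[CH:1]=[N:6]/C>>C[C:8](c1ncco1)=[O:9].C[CH2:1][NH:6]C`. 

As drawn, from left to right, this step is an uncatalysed transfer of two hydrogens from an alcohol to an imine.

Two bonds break, H8-C8 and O9-H9, and two form, H8-C1 and H9-N6. C8-O9 rises to a double bond, and C1-N6 drops to a single bond.

From these structures the forecaster reasoned that a hydride would have to move from C8 to C1 with no metal or acid to stabilise the charge, and it judged the height of the barrier from this. The forecaster reasoned that the move of H9 from O9 to N6 would be cheap. It expected the lone pair on N6 to pull H9 in early, and that pull should then draw H8 over to C1. The forecaster concluded that O9-H9 would change before H8-C8. In the forecaster's view the shift of H8 would be the hard part, and the reaction should be roughly thermoneutral to mildly downhill, so the transition state should be central. The path should run in one stage with no hidden intermediate.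

Now the path itself. The bond orders are of Wiberg's kind, in the IAO basis. Energies are given in electronic energy at B3LYP-D3(BJ)/def2-SVP in the gas phase, unless something else is named, and a barrier is counted from the complex of the two partners.

On the way up, H8 and H9 are the atoms to watch: 26% into the stretch of the path in which the bonds change, the electronic energy at B3LYP-D3(BJ)/def2-SVP in the gas phase stands at 27.0 kcal/mol above the complex of the two partners; H8-C1 is 1.69 Å long (bond order 0.13), H9-N6 is 1.41 Å long (0.27), H8-C8 is 1.15 Å long (0.77), O9-H9 is 1.06 Å long (0.61).

Where does the transition state lie? The transition state comes at 43% of the stretch of the path in which the bonds change.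

How high does it stand? The calculation gives a 39.7 kcal/mol barrier in electronic energy above the complex of the two partners at ωB97M-V/def2-TZVP//B3LYP-D3(BJ)/def2-SVP in the gas phase. Beside it stands a 34.3 kcal/mol barrier in electronic energy above the complex of the two partners at B3LYP-D3(BJ)/def2-SVP in the gas phase. The blind forecast of 33.0 kcal/mol for the barrier in electronic energy above the complex of the two partners at B3LYP-D3(BJ)/def2-SVP in the gas phase was 1.3 kcal/mol too low, which counts as a hit.

How far have the four bonds come at the transition state? The blind forecast that the transition state would be central holds: the four forming and breaking bonds have made 49% of their change in bond order at the transition state, on average: by that measure (under 40% early, over 60% late) it is central; where it lies on the way, in per cent of the stretch, is another measure.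

Do the four bonds change together or one after the other? O9-H9 reaches half of its change at 37% of the stretch of the path in which the bonds change, and H8-C8 reaches half of its change at 49% of that stretch. H9-N6 reaches half of its change at 37% of that stretch, and H8-C1 reaches half of its change at 51% of that stretch. The blind forecast that O9-H9 would change before H8-C8 along the path has the numbers leaning in its favour: they put O9-H9 ahead, though not by enough on every measure for a firm call.

As to the shape of the path, the forecast that the path would run in one stage holds: the path has a single stage.

Then the atoms to look at are H8, C1 and C8: 50% into the stretch of the path in which the bonds change, the electronic energy at B3LYP-D3(BJ)/def2-SVP in the gas phase stands at 33.2 kcal/mol above the complex of the two partners; H8-C1 is 1.44 Å long (bond order 0.44), H9-N6 is 1.08 Å long (0.69), H8-C8 is 1.36 Å long (0.46), O9-H9 is 1.47 Å long (0.20).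

The point at 50% of that stretch is not the path's end: its energy stands 32.3 kcal/mol above the minimum at the product end of the path. The step comes out with a 0.9 kcal/mol reaction energy in electronic energy between the minima at the two ends of the path at B3LYP-D3(BJ)/def2-SVP in the gas phase.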